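You are looking at what the forecaster saw first: `Fc1c(F)c(F)c([N:9]=[N+:3]=[N-:4])c(F)c1F.C[C:2]#[C:1]c1ccoc1>>C[c:2]1[n:4][n:3][n:9](-c2c(F)c(F)c(F)c(F)c2F)[c:1]1-c1ccoc1`. The forecaster reasoned that with no catalyst present the barrier would come from bending the linear azide and the linear alkyne and from the pairing of their frontier orbitals. The step drawn here, read from left to right, is a 1,3-dipolar cycloaddition of an azide to an alkyne. Partner A is `[N-:4]=[N+:3]=[N:9]c1c(F)c(F)c(F)c(F)c1F`, which bears N3, N4 and N9, and partner B is `C[C:2]#[C:1]c1ccoc1`, which bears C1 and C2. Read the drawing with me. N9 carries the pentafluorophenyl ring, C1 carries the furan ring and C2 carries the methyl group. Two bonds form, N9-C1 and N4-C2. The product holds a five-membered ring of three nitrogens and two carbons.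

What should the substituents do to the height of the climb? The forecaster argued that the pentafluorophenyl group should pull the azide's orbitals down and turn the azide into a good electron acceptor. It thought that the methyl group and the furan ring would leave the alkyne modestly rich in electrons. That pairing should ease the barrier somewhat. Yet the forecaster reasoned that thermal additions to internal alkynes would stay slow. Bringing two molecules together should also carry a penalty in free energy. From these points the forecaster inferred a figure for the barrier in free energy.

And the geometry? The forecaster expected both forming bonds to have the length usual for additions of this kind. It expected N9-C1 to be somewhat longer than N4-C2 and to trail it slightly. The forecaster reasoned that the new bonds would still be long and the azide and alkyne only partly bent, and it concluded that the transition state would sit at the midpoint.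

Now open the calculation. The path runs in one stage. Take the bond at the aryl-bearing nitrogen: the optimised structure has N9-C1 at 2.31 Å at the transition state. The forecast of 2.32 Å for N9-C1 came out 0.01 Å too long, which counts as a hit. What about the terminal nitrogen, N4? Here you find N4-C2 at 2.09 Å. The forecast of 2.20 Å for N4-C2 came out 0.11 Å too long, which counts as a hit. For scale, the path ends with N9-C1 at 1.37 Å at the product end of the path and N4-C2 at 1.37 Å.

How far have the bonds come at the transition state? By bond order is meant the Wiberg bond order in the IAO basis, by charge the IAO charge, at B3LYP-D3(BJ)/def2-SVP. The forming bonds stand there with N9-C1 with a bond order of 0.20 at the transition state and N4-C2 with a bond order of 0.34. Inside the azide and the alkyne the same structure has N3-N4 with a bond order of 2.12 and C1-C2 with a bond order of 2.40. N9-C1 has made 17% of its change in bond order, and N4-C2 has made 26% of its change in bond order. On average the two forming bonds stand at 21% of their change in bond order. The blind forecast that the transition state would be central does not hold: the transition state is early.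

Turn to the electrons. On the alkyne side the calculation places the HOMO of partner B at -6.1 eV at B3LYP-D3(BJ)/def2-SVP, and on the azide side the LUMO of partner A at -1.8 eV at B3LYP-D3(BJ)/def2-SVP. Which pair of frontier orbitals lies closer? The gap from the HOMO of partner B to the LUMO of partner A at B3LYP-D3(BJ)/def2-SVP, 4.3 eV, is smaller than the gap from the HOMO of partner A to the LUMO of partner B at B3LYP-D3(BJ)/def2-SVP, 6.7 eV. How much charge has crossed at the transition state? Partner A has taken up 0.09 e of charge at the transition state, and partner B has given up 0.09 e of charge at the transition state.

Now for the energies. What follows is free energy (low modes after Grimme, 1 atm) at ωB97M-V/def2-TZVP on geometries from B3LYP-D3(BJ)/def2-SVP in the gas phase, with each barrier counted from the separated molecules, wherever nothing else is named. What does distorting the two partners cost, and what comes back from their contact? The 20.8 kcal/mol of electronic energy to distort partner A, the 9.5 kcal/mol of electronic energy to distort partner B and the electronic interaction energy of -18.3 kcal/mol between them add up to the barrier of 12.0 kcal/mol in electronic energy above the separated molecules at B3LYP-D3(BJ)/def2-SVP in the gas phase. Across the whole step the calculation gives a -50.2 kcal/mol reaction energy at ωB97M-V/def2-TZVP//B3LYP-D3(BJ)/def2-SVP in the gas phase, in free energy (low modes after Grimme, 1 atm), between the separate, relaxed molecules of the two sides. And the barrier itself, the number you came for? On the geometries optimised at B3LYP-D3(BJ)/def2-SVP, the saddle point's and those of the minima on both sides, the barrier in free energy (low modes after Grimme, 1 atm) above the separated molecules in the gas phase comes to 27.5 kcal/mol at B3LYP-D3(BJ)/def2-SVP, 33.5 kcal/mol at M06-2X/6-311+G(d,p), 28.2 kcal/mol at PBE0-D3(BJ)/def2-SVP, 36.4 kcal/mol at ωB97X-D/def2-TZVP and 33.6 kcal/mol at ωB97M-V/def2-TZVP. The blind forecast of 25.0 kcal/mol for the barrier in free energy (low modes after Grimme, 1 atm) above the separated molecules at ωB97M-V/def2-TZVP//B3LYP-D3(BJ)/def2-SVP in the gas phase came out 8.6 kcal/mol too low.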